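Which bonds change in the step `N[CH:7]([CH3:8])[CH2:9][C:3](=O)O>>N[CH:7]=[CH2:9].O=[C:3](O)[CH3:8]`, and what barrier does it have?

C8-C3 has to form, C7-C8 and C9-C3 have to break, and C7-C9 rises to a double bond. By its class are meant the steps of two public data sets, computed anew, that share its pattern of bonds formed, broken and changed in order between the same elements.

The reactant, `N[CH:7]([CH3:8])[CH2:9][C:3](=O)O`, is a beta-amino acid with an open chain of four carbons: C8, C7, C9 and C3, bonded in that order. C8 is the carbon of a methyl group. C7 bears the amino group and one hydrogen besides its two chain neighbours. C9 is a methylene carbon with two hydrogens. C3 is the carboxyl carbon and bears the carbonyl oxygen and the hydroxyl group. All four bonds that change run between these four carbons. The nitrogen, the two oxygens and every hydrogen stay on the atoms that carry them in the reactant, and none of them stands in a bond that changes. The methyl group passes as a unit from C7 to C3, and the carboxyl group parts from C9 in the same step. At the saddle point the reacting atoms C7, C8, C3 and C9 form a ring of four atoms. One molecule gives two. The new double bond C7-C9 stands in aminoethene, `N[CH:7]=[CH2:9]`, where C7 bears the amino group and C9 is a methylene end. The new bond C8-C3 stands in acetic acid, `O=[C:3](O)[CH3:8]`, where C3 now bears the methyl group in place of C9.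

The geometries come from B3LYP-D3(BJ)/def2-SVP; the barriers, electronic energies in the gas phase, count from the minimum at the reactant end of the path. This step's barrier is 86.2 kcal/mol at M06-2X/def2-TZVP and 85.8 kcal/mol at ωB97M-V/def2-TZVP: it moves by -0.4 kcal/mol. Over 413 steps of the class, computed alike, that change has a median of +0.6 kcal/mol; its middle eight tenths run from -0.9 kcal/mol to +1.7 kcal/mol: this step lies inside that span. A next step of this class computed alike: its barrier at M06-2X/def2-TZVP plus the class's median, give or take 1.5 kcal/mol, is what to expect at ωB97M-V/def2-TZVP: it held in eight of ten or more of these steps. For this step the sum is 86.8 kcal/mol and the barrier at ωB97M-V/def2-TZVP 85.8 kcal/mol: 1.0 kcal/mol apart, within the allowance; without the median added the miss is 0.4 kcal/mol; this step is itself among the 413 steps counted.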